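Let us read the board as drawn. The ring `COC(=O)[C:2]1=[CH:3]C[CH:5]=[CH:4]1` carries a methoxycarbonyl group on C2, and C2 is bonded to C3 and C4. Its partner is the aldehyde `FC(F)C[CH:1]=[O:9]`, with carbonyl carbon C1 and oxygen O9. The other member swaps that group for methyl, `C[C:2]1=[CH:3]C[CH:5]=[CH:4]1`, and leaves everything else alone. We write the reaction out as `COC(=O)[C:2]1=[CH:3]C[CH:5]=[CH:4]1.FC(F)C[CH:1]=[O:9]>>COC(=O)[C:2]1=[CH:4][C@H:5]2C[C@@H:3]1[C@H:1](CC(F)F)[O:9]2`. Two bonds form, C3-C1 and C5-O9. C1-O9 drops to a single bond, C3-C2 and C4-C5 drop to single bonds, and C2-C4 rises to a double bond. The varied group sits on C2. C2 gains no new bond, and its neighbour C3 gains one, to C1. On this exo path the reacting atoms form a ring of six atoms at the transition state.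

What should one group do that the other does not? The forecaster reasoned that the aldehyde would be the electron-poor partner. It reasoned that positive character would build across C2, C4 and C5 as C3-C1 formed. The forecaster expected a methyl group on C2 to steady that charge. The forecaster expected the ester group to withdraw density and work against it. The forecaster concluded that the methyl member would have the lower barrier. It also guessed a size for the gap.

Here the level is ωB97M-V/def2-TZVP//B3LYP-D3(BJ)/def2-SVP in the gas phase, energies are told in electronic energy and a barrier is measured from the separated molecules, save where something else is named. The blind forecast that the methyl member would have the lower barrier holds: the barrier in electronic energy above the separated molecules at ωB97M-V/def2-TZVP//B3LYP-D3(BJ)/def2-SVP in the gas phase for the methoxycarbonyl member, 20.4 kcal/mol, is higher than that for the methyl member, 17.6 kcal/mol. As for the size, the blind forecast of 3.0 kcal/mol for the gap by which the methyl member would lie below the other, both barriers taken in electronic energy above the separated molecules at ωB97M-V/def2-TZVP//B3LYP-D3(BJ)/def2-SVP in the gas phase, came out 0.2 kcal/mol too large, which counts as a hit. With methoxycarbonyl in place of methyl on C2, the barrier in electronic energy above the separated molecules at ωB97M-V/def2-TZVP//B3LYP-D3(BJ)/def2-SVP in the gas phase of the methoxycarbonyl member lies 2.8 kcal/mol above that of the methyl member.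

Now we look at each transition state, beginning with C3-C1, the new bond beside the group. By bond order is meant the Wiberg bond order in the IAO basis, at B3LYP-D3(BJ)/def2-SVP. The two members are about the same in the C3-C1 distance and the mean share of their change in bond order that the two forming bonds have made, all at the transition state. The methoxycarbonyl member has C3-C1 at 1.95 Å and C5-O9 at 2.15 Å at the transition state of the methoxycarbonyl member, and C3-C1 is further along than C5-O9 at the transition state of the methoxycarbonyl member. The methyl member has C3-C1 at 1.94 Å and C5-O9 at 2.20 Å at the transition state of the methyl member, and at the transition state of the methyl member, C5-O9 is less advanced than C3-C1. Setting the other new bond side by side, C5-O9 at the transition state of the methyl member, 2.20 Å, is longer than that bond at the transition state of the methoxycarbonyl member, 2.15 Å.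

How evenly do the two new bonds change? The synchronicity at the transition state of the methyl member, 0.71, is smaller than that at the transition state of the methoxycarbonyl member, 0.77. And where on the path do the saddle points sit? The transition state is central in both members. At the end of the step, the reaction energy in electronic energy between the separate, relaxed molecules of the two sides at ωB97M-V/def2-TZVP//B3LYP-D3(BJ)/def2-SVP in the gas phase for the methyl member, -15.2 kcal/mol, and that for the methoxycarbonyl member, -14.4 kcal/mol, are about the same. We close on the barriers at the geometry's own level, where the barrier in electronic energy above the separated molecules at B3LYP-D3(BJ)/def2-SVP in the gas phase for the methyl member, 14.3 kcal/mol, is lower than that for the methoxycarbonyl member, 16.7 kcal/mol.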